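`CC[S@@:9](=O)[O:7][CH2:4][C:5]#[C:2]C1CC1`

C2-S9 has to be made and C4-O7 has to be broken in `CC[S@@:9](=O)[O:7][CH2:4][C:5]#[C:2]C1CC1>>CC[S:9](=O)(=[O:7])[C:2](C1CC1)=[C:5]=[CH2:4]`. As drawn, from left to right, this step is a [2,3] rearrangement of a propargyl sulfinate to an allenyl sulfone. In the reactant, the sulfur S9 carries an ethyl group, a doubly bonded oxygen and O7, and its configuration is drawn as defined. O7 links S9 to the methylene carbon C4, and C4 is joined to C5, one end of the C2-C5 triple bond. The other end of that triple bond, C2, bears a cyclopropyl ring. At the saddle point the reacting atoms C2, C5, C4, O7 and S9 form a ring of five atoms. In the product, the new C2-S9 bond ties the sulfur directly to the carbon that bears the cyclopropyl ring. O7-S9 rises to a double bond, which gives S9 two doubly bonded oxygens and no drawn configuration. C5-C4 rises to a double bond, C2-C5 is now a double bond as well, and C4 is the methylene end of an allene.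
Counted from the reactant at its lowest located minimum: electronic energies, gas phase, geometries from B3LYP-D3(BJ)/def2-SVP throughout. The barrier of this step: 34.0 kcal/mol at B3LYP-D3(BJ)/def2-SVP; 27.6 kcal/mol at B3LYP-D3(BJ)/def2-TZVP; the move, -6.4 kcal/mol. In its class the 85 steps computed alike have a median move of -6.2 kcal/mol; the middle eight tenths reach from -7.2 kcal/mol to -5.6 kcal/mol: this step lies inside that span. Take what B3LYP-D3(BJ)/def2-SVP gives for the barrier of a next step computed alike, add the class's median, and the result estimates the B3LYP-D3(BJ)/def2-TZVP barrier within an allowance of 1.0 kcal/mol: no fewer than eight of ten counted steps lay within the allowance. With nothing added this step's barriers at B3LYP-D3(BJ)/def2-SVP and at B3LYP-D3(BJ)/def2-TZVP lie 6.4 kcal/mol apart; adding the median gives 27.8 kcal/mol and leaves 0.2 kcal/mol: within the allowance. This step is itself among the 85 steps counted.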